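`c1ccc(C[N:1]=[N+:4]=[N-:8])cc1.C[C:9]1=[CH:7]C1`

Which bonds change between the two sides of this step? The ring of atoms in which the bonds change runs N1, N4, N8, C9, C7 and back to N1, in the reaction as drawn: `c1ccc(C[N:1]=[N+:4]=[N-:8])cc1.C[C:9]1=[CH:7]C1>>C[C@@:9]12C[C@@H:7]1[N:1](Cc1ccccc1)[N:4]=[N:8]2`. The step drawn here, read from left to right, is a 1,3-dipolar cycloaddition of an azide to an alkene. On the left stand two molecules. One is benzyl azide, a chain of three nitrogens in which N1 carries the benzyl group, N4 is the central atom with a formal positive charge and N8 is the terminal atom with a formal negative charge. The other is a cyclopropene, a three-membered carbon ring whose C7-C9 double bond joins C9, which carries a methyl group, to C7, which carries a hydrogen. On the right stands one neutral molecule, in which a five-membered ring of three nitrogens and two carbons shares the C7-C9 edge with the three-membered ring. Two bonds are new: N1-C7 forms, and N8-C9 forms. N1, with its benzyl group, is drawn on the carbon that carries the hydrogen, and N8 on the carbon that carries the methyl group. C7-C9 drops to a single bond, and N1-N4 drops to a single bond. The formal charges on N4 and N8 are absent from the product. C7 and C9 are drawn as stereocentres in the product, each with the configuration given in its structure. Each reaction energy is the difference between the separate, relaxed molecules of the two sides: what the product side has, less what the reactant side has; throughout this class two molecules become one; the level is B3LYP-D3(BJ)/def2-SVP in the gas phase, for geometries and harmonic frequencies too; each species counts as an ideal gas at 1 atm, 298.15 K. This step has an electronic reaction energy of -54.0 kcal/mol; in free energy it stands at -35.8 kcal/mol: a correction of +18.2 kcal/mol. Two molecules end as one, so free motion has turned into vibration: the entropy term alone comes to +15.1 kcal/mol; beside the entropy term stands +3.1 kcal/mol of zero-point energy and thermal enthalpy. Taking every class together, over 22,021 computed steps in which two molecules become one, none larger than 28 non-hydrogen atoms, the corrections have their median at +18.1 kcal/mol; +16.1 kcal/mol to +19.7 kcal/mol holds four in five; where no class is known, add 18.1 kcal/mol to the electronic reaction energy and keep a margin of 2.0 kcal/mol. The margin is too narrow for some kinds of joining, though, whose correction is only about 15 kcal/mol. Among 636 counted steps of this class the median correction is +17.5 kcal/mol; +16.6 kcal/mol to +18.5 kcal/mol holds four in five; the step told here stands inside that range. The reaction energy in free energy of a further step of this class is estimated by its electronic reaction energy plus 17.5 kcal/mol, the margin being 1.0 kcal/mol, as far as that range reaches from the median; a margin here is on the correction alone, not on the reaction energy's own accuracy. Worked on this step, the rule by the count of molecules gives -35.9 kcal/mol; computed: -35.8 kcal/mol; 0.1 kcal/mol apart, inside the count's margin of 2.0 kcal/mol. With the class's median instead, -54.0 kcal/mol plus 17.5 kcal/mol makes -36.5 kcal/mol, 0.7 kcal/mol away from the computed -35.8 kcal/mol, inside the class's margin of 1.0 kcal/mol; on this step the rule by the count of molecules is the closer of the two.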